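`[Pd+:2]<-1<-2(<-[P:3](CC[P:1]1(C)C)(C)C)(<-[CH2:5]=[CH2:6]2)[c:4]1cc(ccc1)[C@@H]1O[C@]2(OC1)C=CC(=O)C(Cl)=C2`

Several parts of the complex pass through this step untouched: the ethane bridge between P1 and P3, the methyl groups on both phosphorus atoms, and the aryl ring's meta substituent. That substituent is a dioxolane ring, joined at a spiro carbon to a cyclohexadienone ring that carries a chlorine atom. The step itself is drawn as follows: `[Pd+:2]<-1<-2(<-[P:3](CC[P:1]1(C)C)(C)C)(<-[CH2:5]=[CH2:6]2)[c:4]1cc(ccc1)[C@@H]1O[C@]2(OC1)C=CC(=O)C(Cl)=C2>>[Pd+:2]<-12(<-[c:4]3([CH2:6][CH2:5]2)cc([C@@H]2O[C@@]4(C=CC(=O)C(=C4)Cl)OC2)ccc3)<-[P:3](C)(C)CC[P:1]1(C)C`. The structures and energies were produced by a neural network potential, OrbMol v2. Before any shape is read, the drawing needs a key. An arrow in the drawing marks a ligand atom that lends electrons to the metal, and arrows from neighbouring carbons stand for one side-on hold. Read that way, the start places C4 of the aryl ring and the ethene unit C5-C6 on Pd2, alongside P1 and P3. In the end drawing, C5 is bonded to Pd2 and C6 links it to C4, completing a ring through Pd2, C5, C6 and C4. What happens here is the shift of an aryl carbon from cationic palladium to a bound alkene. In the drawing C4-C6 forms while Pd2-C6 breaks, Pd2-C4 loosens and C5-C6 drops from a double to a single bond. The ligands on Pd2 at the start include bis(dimethylphosphino)ethane.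

The drawing leaves several matters open. Which atoms stand across Pd2 from one another at each end of the step? Must the alkene turn before the aryl carbon can move? Does C4 keep a site on the metal once C4-C6 exists? What charge does the complex carry? The answers come in turn. At the start C4 stands across Pd2 from P1, at the end C5 from P3; rearranged forms were not computed. The alkene starts in the plane of the other ligands, so no turn from an upright form is in the barrier. At the end C4 still fills a site on Pd2, and the drawing gives this looser hold as an arrow.

The shape at the three points starts with the forming bond. C4-C6 passes from 2.71 Å in the reactant form to 2.03 Å at the saddle and to 1.52 Å in the product form. The bonds from the metal to the moving carbons come next. Pd2-C4 runs from 2.06 Å in the reactant form to 2.14 Å at the saddle. Pd2-C6 goes from 2.32 Å in the reactant form to 2.29 Å in the transition structure and to 2.70 Å in the product form. Pd2-C5 is 2.11 Å at the transition state and 2.06 Å in the product form. At the saddle point C5-C6 is 1.43 Å; it is 1.36 Å in the reactant form and 1.52 Å in the product form. The angle C4-Pd2-C5 goes from 110° in the reactant form to 91° in the transition structure. Both phosphorus atoms stay bonded to Pd2 at all three points. Pd2-P1 passes from 2.35 Å in the reactant form to 2.28 Å in the transition state and to 2.22 Å in the product form, and Pd2-P3 goes from 2.26 Å in the reactant form to 2.31 Å in the transition structure and to 2.38 Å in the product form.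

The energies remain. OrbMol v2 aims to copy ωB97M-V/def2-TZVPD; a small network trained at that level on similar steps corrected the electronic energies. The complex is a singly charged cation, treated without a counterion. Counting starts at the starting minimum, with gas-phase electronic energy. The path makes a climb of 10.2 kcal/mol to the saddle point. The path was traced from a single starting conformer. Counted from the start, the final form is 14.5 kcal/mol lower. The profile also holds a return barrier of 24.7 kcal/mol. Just this step of the cycle was computed.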